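In `O=[C:2]1[CH:7]=[C:1](c2ccccc2F)[C@H:6]1Cl>>O=[C:2]=[CH:7]/[C:1](c1ccccc1F)=[CH:6]/Cl` the one bond that has to be broken is C2-C6, and no bond has to be made between atoms that were apart. Every other change lies in the order of bonds already present. The reactant as drawn is a four-membered ring closed by C2, C7, C1 and C6. C2 carries the carbonyl oxygen, C7 carries a hydrogen, C1 carries the fluorophenyl group, and C6 carries a hydrogen and the chlorine. The one carbon-carbon double bond of that ring is C7-C1. Cutting C2-C6 opens the ring and leaves a chain of four carbons, with the oxygen at one end and the chlorine at the other.

The product shows how the bonding along this chain is redistributed. C7-C1 drops to a single bond. C2-C7 rises to a double bond, so C2 now stands between two double bonds, one to oxygen and one to C7: this is a ketene unit. C1-C6 rises to a double bond. In the reactant C6 is a stereocentre; in the product it is an alkene carbon, and the double bond is drawn with a defined geometry. The fluorophenyl group stays on its carbon, and the chlorine stays on its own. Counted outside the aryl ring, the reactant holds one carbon-carbon double bond and the product holds two. Nothing is added and nothing leaves, so reactant and product are isomers. What the drawings leave open is the height of the saddle point between these two structures.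

Each number in a solvent rests on single points at the gas-phase geometries, in electronic energy at B3LYP-D3(BJ)/def2-SVP, and is set against the gas phase; the barrier is counted from the minimum at the reactant end of the path; up to 0.5 kcal/mol counts as about the same. The calculation finds for this ring opening a barrier of 25.0 kcal/mol in the gas phase. Each end of this path holds one molecule, the closed ring on one side and the open chain on the other. For acetonitrile, the conductor-like model raises the barrier by 2.0 kcal/mol; SMD raises it by 2.5 kcal/mol. For toluene, the conductor-like model raises the barrier by 1.1 kcal/mol; SMD raises it by 1.7 kcal/mol. Of the two solvents in the conductor-like model, acetonitrile gives the higher barrier, by 0.9 kcal/mol. Charges are IAO charges. The labelled atoms are the carbons C2, C7, C1 and C6 of the drawn ring; at them C2-C6 breaks, C2-C7 and C1-C6 rise to double bonds, and C7-C1 drops to a single bond. Signs aside, the labelled atoms bear 0.20 e more charge at the transition state than at the reactant end of the path. In every 100 steps computed alike whose labelled atoms bear over 0.10 e more charge, signs aside, at the transition state, acetonitrile in the conductor-like model lowers the barrier in 64, raises it in 16 and leaves it about the same in 20: this step belongs to the 16 with the higher barrier; in SMD acetonitrile raises this step's barrier.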